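`COC(=O)C[C:7]#[N+:3][S-:5].O=C[CH:9]=[CH2:4]`

Two bonds have to be made, C7-C9 and S5-C4, and none has to be broken outright, in this reaction: `COC(=O)C[C:7]#[N+:3][S-:5].O=C[CH:9]=[CH2:4]>>COC(=O)C[C:7]1=[N:3][S:5][CH2:4][C@@H:9]1C=O`. The step drawn here, read from left to right, is a 1,3-dipolar cycloaddition of a nitrile sulfide to an alkene. What has to give is bond order: C7-N3 is drawn as a triple bond on the left and as a double bond on the right, and C9-C4 drops to a single bond.

The left-hand partner, `COC(=O)C[C:7]#[N+:3][S-:5]`, is a short chain: a methyl ester, then a methylene group, then C7, then N3, then S5. C7 carries that methylene group and is triple-bonded to N3. N3 is drawn with a formal positive charge and S5 with a formal negative charge, and S5 is an end atom, bonded to N3 alone.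

The right-hand partner, `[CH2:4]=[CH:9]C=O`, is acrolein, a three-carbon aldehyde, and C9-C4 is its carbon-carbon double bond. C9 is the alkene carbon that carries the aldehyde group and one hydrogen. C4 is the methylene end, with two hydrogens. So the carbon of the nitrile sulfide pairs with the alkene carbon that holds the aldehyde, and the sulfur pairs with the methylene end.

The product, `COC(=O)C[C:7]1=[N:3][S:5][CH2:4][C@@H:9]1C=O`, has one new five-membered ring made of C7, N3, S5, C4 and C9, and no formal charges as drawn. C7 keeps the methylene group that leads to the ester, C4 is now a ring methylene, and C9 is a stereocentre as drawn, holding the aldehyde group.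

Both barriers are electronic energies in the gas phase, counted from the complex of the two partners, on geometries from B3LYP-D3(BJ)/def2-SVP. Counted from the separated molecules this step's barrier at B3LYP/def2-SVP is 5.5 kcal/mol: the two first bind to a complex 4.5 kcal/mol below them, and it is from that complex that the climb to the saddle point starts; so the barriers here count from it. The depth of the complex is no sharp number here: in a double-zeta basis close partners borrow each other's basis functions, and that lowers both the complex and the transition state by a few kcal/mol against the separated molecules. At B3LYP/def2-SVP this step's barrier is 10.0 kcal/mol, at B3LYP-D3(BJ)/def2-SVP 7.9 kcal/mol: a move by -2.1 kcal/mol. In its class, 667 steps computed alike, the same change comes to -2.7 kcal/mol in the median and to between -3.8 kcal/mol and -1.2 kcal/mol in eight of ten: this step lies inside that span. What to allow for on a next step of this class computed alike: 1.5 kcal/mol around the barrier at B3LYP/def2-SVP with the class's median added, as in eight of ten or more of these steps. On this step itself 10.0 kcal/mol with the median added gives 7.3 kcal/mol, 0.6 kcal/mol from the 7.9 kcal/mol at B3LYP-D3(BJ)/def2-SVP: within that allowance; with nothing added the two barriers lie 2.1 kcal/mol apart; this step is itself among the 667 steps counted.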